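`O[CH3:2].C=[C-:6][NH+:3]=[CH2:4]`

Start with what you can read off the drawing: C2 carries a hydroxyl group, C6 carries a methylene end, and N3 stands next to C6. Here is the step as drawn: `O[CH3:2].C=[C-:6][NH+:3]=[CH2:4]>>C=[C:6]([NH:3][CH3:4])[CH2:2]O`. Sorted by what happens to the bonds, this step stands with steps that start from two molecules, from a public data set, recomputed alike, in which likewise a carbon-carbon bond forms, a carbon-hydrogen bond forms, a carbon-hydrogen bond breaks and a carbon-nitrogen double bond becomes a single bond. Of a structure only the changing bonds, and which of them have an atom in common, decide on membership; 10 non-hydrogen atoms is the largest member's size.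

What are the two molecules? One is methanol, `[CH3:2]O`, whose carbon C2 bears the hydroxyl group and three hydrogens, one of them named H2. The other, `C=[C-:6][NH+:3]=[CH2:4]`, is an open chain of four heavy atoms: a methylene end doubly bonded to C6, then N3, then the methylene carbon C4. C6 bears the formal negative charge and has no hydrogen. N3 bears the formal positive charge and one hydrogen, and its double bond goes to C4.

Which bonds change? C2-C6 forms, joining the methanol carbon to the carbon with the negative charge. C2-H2 breaks, and C4-H2 forms, which hands H2 to the methylene carbon at the far end of the chain. C4-N3 drops to a single bond. What is new in the product, `C=[C:6]([CH2:2]O)[NH:3][CH3:4]`? C6 bears a hydroxymethyl group, C4 is a methyl group on N3, and the two formal charges are gone.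

The geometries come from B3LYP-D3(BJ)/def2-SVP; the barriers, electronic energies in the gas phase, count from the separated molecules. Between M06-2X/def2-TZVP and ωB97M-V/def2-TZVP this step's barrier moves by -0.9 kcal/mol: from 27.9 kcal/mol to 27.0 kcal/mol. Its class, 78 steps computed alike, has a median of -1.2 kcal/mol for that change, with eight of ten from -1.8 kcal/mol to -0.5 kcal/mol: this step lies inside that span. A next step of this class computed alike: its barrier at M06-2X/def2-TZVP plus the class's median, give or take 0.7 kcal/mol, is what to expect at ωB97M-V/def2-TZVP: it held in eight of ten or more of these steps. This step's own barriers, 27.9 kcal/mol at M06-2X/def2-TZVP and 27.0 kcal/mol at ωB97M-V/def2-TZVP, differ by 0.9 kcal/mol; the sum with the median, 26.7 kcal/mol, is 0.3 kcal/mol off, within the allowance. The 78 steps counted include this step.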